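`C[C:2](=[O:7])[CH:1]=[C:4]=[O:3].COC[C:10]#[CH:8]>>COC[c:10]1[o:7][c:2](C)[cH:1][c:4](=[O:3])[cH:8]1`

`C[C:2](=[O:7])[CH:1]=[C:4]=[O:3].FC(F)(F)[C:10]#[CH:8]>>C[c:2]1[o:7][c:10](C(F)(F)F)[cH:8][c:4](=[O:3])[cH:1]1`

Read from left to right, both reactions drawn here are of one class: each is a [4+2] cycloaddition of an alpha-oxoketene with an alkyne to a 4H-pyran-4-one.

The alpha-oxoketene is the same molecule in the methoxymethyl member and the trifluoromethyl member. Its carbonyl carbon C2 bears a methyl group, is double-bonded to O7 and is joined to C1. C1 carries one hydrogen and is double-bonded to the ketene carbon C4, which is in turn double-bonded to O3. The partner in each member is an alkyne with a triple bond between C10 and C8; C8 is the terminal carbon and carries one hydrogen. Two bonds form, O7-C10 and C4-C8, and none breaks as drawn. In the same step O7-C2 drops to a single bond, C1-C4 drops to a single bond, C2-C1 rises to a double bond and C10-C8 drops to a double bond. The one group changed stands directly on C10, a reacting atom that takes up the new bond to O7: the methoxymethyl member has a methoxymethyl group there, the trifluoromethyl member a trifluoromethyl group. Each product is a six-membered ring of O7, C10, C8, C4, C1 and C2, with O3 as the carbonyl oxygen on C4, the methyl group on C2 and the varied group on C10.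

All barriers here are electronic energies in the gas phase; which barrier is the lower is said only for gaps over 1.0 kcal/mol; no structure is optimised anew for either level: the geometries are those of B3LYP-D3(BJ)/def2-SVP; both members' barriers are counted from the separated molecules.

The methoxymethyl member comes to a barrier of 11.8 kcal/mol at B3LYP-D3(BJ)/def2-SVP, the trifluoromethyl member to one of 14.7 kcal/mol; the methoxymethyl member's is the lower by 2.9 kcal/mol.

For the methoxymethyl member the barrier at B3LYP-D3(BJ)/def2-TZVP is 15.5 kcal/mol, for the trifluoromethyl member it is 19.0 kcal/mol, a gap of 3.5 kcal/mol with the methoxymethyl member as the lower.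

From B3LYP-D3(BJ)/def2-SVP to B3LYP-D3(BJ)/def2-TZVP the methoxymethyl member's barrier moves by +3.7 kcal/mol and the trifluoromethyl member's by +4.3 kcal/mol; with its sign, as the trifluoromethyl member's barrier less the methoxymethyl member's, the gap reads +2.9 kcal/mol and then +3.5 kcal/mol: a move of 0.6 kcal/mol.

Among 299 counted pairs that 216 reactions of the class form, the sizes of the moves have these medians: 3.6 kcal/mol for a barrier, 0.3 kcal/mol for a gap; for eight of ten gaps the move is 0.6 kcal/mol or less; of the 196 pairs whose gap is called at B3LYP-D3(BJ)/def2-SVP, the order is kept at B3LYP-D3(BJ)/def2-TZVP by 179, turned round by none and too close to call for 17; the count holds this pair too.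

Where a further pair of the class comes in, the gap at B3LYP-D3(BJ)/def2-SVP carries over to B3LYP-D3(BJ)/def2-TZVP as it is, within 0.6 kcal/mol in eight cases of ten; the barriers themselves move at least twice as far: 3.6 kcal/mol in the median against 0.3 kcal/mol; how true either level is lies outside these numbers.

With 0.6 kcal/mol, the move of this pair's gap lies within the 0.6 kcal/mol that eight of ten keep; the methoxymethyl member has the lower barrier at B3LYP-D3(BJ)/def2-SVP and at B3LYP-D3(BJ)/def2-TZVP alike: the order holds.

How often such an estimate holds was counted on some computed cases of the class; for further cases it may hold less often.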